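Bonds to make and break, named by the labels in `Clc1cccc([N:1]=[N+:7]=[N-:5])c1.C[C:8]#[C:4]Br>>C[c:8]1[n:1](-c2cccc(Cl)c2)[n:7][n:5][c:4]1Br`, are where these notes start. As drawn, from left to right, this step is a 1,3-dipolar cycloaddition of an azide to an alkyne. Two bonds form, N1-C8 and N5-C4, and no bond breaks as drawn. The azide is a chain of three nitrogens, N1, N7 and N5. N1 is attached to the aryl ring, N7 in the middle carries the formal plus charge, and N5 at the free end carries the formal minus charge. Both ends of that chain take up a new bond, and N7 gets none. The aryl group is a phenyl ring with a chlorine meta to the azide, and neither the chlorine nor any carbon of that ring is part of the bond changes. The partner is a small alkyne, a propyne with a bromine on its alkyne end. C8 and C4 are its two triple-bonded carbons: C8 carries the methyl group, C4 carries the bromine, and neither bears a hydrogen. The pairing as drawn is worth writing down: N1, the aryl-bearing end, bonds to C8, the methyl-bearing carbon, and N5, the free end, bonds to C4, the bromine-bearing carbon. N1-N7 and N7-N5 are drawn as double bonds in the azide and C8-C4 as a triple bond in the alkyne, and the product draws all of them as ring bonds. That product is a triazole, a five-membered ring of three nitrogens and two carbons, neutral at every atom, with the aryl group on N1, the methyl group on C8 and the bromine on C4. Electronic energies in the gas phase, barriers from the separated molecules; both levels on geometries from B3LYP-D3(BJ)/def2-SVP. From B3LYP-D3(BJ)/def2-SVP to B3LYP-D3(BJ)/def2-TZVP this step's barrier goes from 16.2 kcal/mol to 19.0 kcal/mol: by +2.8 kcal/mol. In its class, 131 steps computed alike, the same change comes to +3.6 kcal/mol in the median and to between +3.0 kcal/mol and +4.9 kcal/mol in eight of ten: this step lies under the lower end of that span. In eight of ten or more of these steps the class's median, added to the barrier at B3LYP-D3(BJ)/def2-SVP, gave the barrier at B3LYP-D3(BJ)/def2-TZVP to within 1.3 kcal/mol: on a next step of the class computed alike allow for that much. For this step too the sum came within the allowance: 19.8 kcal/mol, 0.8 kcal/mol from its barrier at B3LYP-D3(BJ)/def2-TZVP; that allowance is the span's longer side: a step can lie beyond the nearer end of the span and within the allowance; taken as it is, the barrier at B3LYP-D3(BJ)/def2-SVP misses that at B3LYP-D3(BJ)/def2-TZVP by 2.8 kcal/mol; this step is one of the 131 steps counted.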